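The ring of six reacting atoms is easiest to see in the reaction as drawn: `Br[C:6]([CH:2]=[CH2:7])=[CH2:1].O=C[C:9](F)=[CH2:3]>>O=C[C@:9]1(F)[CH2:7][CH:2]=[C:6](Br)[CH2:1][CH2:3]1`. C1, C6, C2 and C7 come from `[CH2:7]=[CH:2][C:6](=[CH2:1])Br`, and C9 and C3 come from `[CH2:3]=[C:9](F)C=O`. C6 carries the bromine, and C9 carries the fluorine and the formyl group. C7-C9 and C1-C3 are the two new bonds. C2-C6 rises to a double bond, while C7-C2, C6-C1 and C9-C3 each drop to a single bond. The step drawn here, read from left to right, is a Diels-Alder reaction. The transition state calculated here is exo, with the formyl group s-cis to the C9-C3 double bond.

As a synthetic chemist reading this result, I want a height for that step, and I have to ask what the height is counted in. How high is the barrier? How does the figure move from one kind of energy to the next? And where does the count begin?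

Before any height, a word on the convention: energies are given in electronic energy at ωB97M-V/def2-TZVP//B3LYP-D3(BJ)/def2-SVP in the gas phase and a barrier is counted from the separated molecules, unless something else is named. On that footing the step has a 17.4 kcal/mol barrier at ωB97M-V/def2-TZVP//B3LYP-D3(BJ)/def2-SVP in the gas phase, in electronic energy, above the separated molecules.

Zero-point energy is the vibrational energy that a molecule keeps even in its lowest state. With that term included, the step has a 19.0 kcal/mol barrier at ωB97M-V/def2-TZVP//B3LYP-D3(BJ)/def2-SVP in the gas phase, in electronic energy with zero-point energy, above the separated molecules. Enthalpy comes next, with an 18.4 kcal/mol barrier at ωB97M-V/def2-TZVP//B3LYP-D3(BJ)/def2-SVP in the gas phase, in enthalpy, above the separated molecules. Free energy then enters with a 31.8 kcal/mol barrier at ωB97M-V/def2-TZVP//B3LYP-D3(BJ)/def2-SVP in the gas phase, in free energy (harmonic, 1 atm), above the separated molecules. The treatment of the low modes gives a 32.5 kcal/mol barrier at ωB97M-V/def2-TZVP//B3LYP-D3(BJ)/def2-SVP in the gas phase, in free energy (low modes after Grimme, 1 atm), above the separated molecules. A change of standard state leads to a 29.9 kcal/mol barrier at ωB97M-V/def2-TZVP//B3LYP-D3(BJ)/def2-SVP in the gas phase, in free energy (harmonic, 1 M), above the separated molecules. With both changes in place, the calculation arrives at a 30.6 kcal/mol barrier at ωB97M-V/def2-TZVP//B3LYP-D3(BJ)/def2-SVP in the gas phase, in free energy (low modes after Grimme, 1 M), above the separated molecules.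

All of these count from the separated molecules. The two partners also form a complex at the reactant end of the path, and this minimum is a starting point of its own. Counted from there, the step has a 19.1 kcal/mol barrier at ωB97M-V/def2-TZVP//B3LYP-D3(BJ)/def2-SVP in the gas phase, in electronic energy, above the complex of the two partners. For enthalpy, the same start gives an 18.9 kcal/mol barrier at ωB97M-V/def2-TZVP//B3LYP-D3(BJ)/def2-SVP in the gas phase, in enthalpy, above the complex of the two partners. The free energy from the complex stands at a 23.2 kcal/mol barrier at ωB97M-V/def2-TZVP//B3LYP-D3(BJ)/def2-SVP in the gas phase, in free energy (harmonic, 1 M), above the complex of the two partners. With the low modes treated, the figure is a 21.9 kcal/mol barrier at ωB97M-V/def2-TZVP//B3LYP-D3(BJ)/def2-SVP in the gas phase, in free energy (low modes after Grimme, 1 M), above the complex of the two partners.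

How far apart do the two zeros lie? Counted from the complex of the two partners the barrier in electronic energy at B3LYP-D3(BJ)/def2-SVP in the gas phase is 3.0 kcal/mol higher than counted from the separated molecules. One caution: in a basis of this size each partner borrows the other's basis functions once the two are close, which lowers the complex and the transition state by a few kcal/mol against the separated molecules (basis-set superposition).

Where does the step lead once the ring has closed? The step has a -45.6 kcal/mol reaction energy at B3LYP-D3(BJ)/def2-SVP in the gas phase, in electronic energy, between the minima at the two ends of the path. The path ends with a -48.9 kcal/mol reaction energy at ωB97M-V/def2-TZVP//B3LYP-D3(BJ)/def2-SVP in the gas phase, in electronic energy, between the minima at the two ends of the path.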